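The case under discussion is the step `N#Cc1cccc([C@@H:9]2[CH2:7][C:5](=O)[O:4]2)c1>>N#Cc1cccc([CH:9]=[O:4])c1.O=[C:5]=[CH2:7]`. As drawn, from left to right, this step is a [2+2] cycloreversion of a beta-lactone to a ketene and a carbonyl compound.

The reactant has a four-membered ring of O4, C5, C7 and C9. C9 carries one hydrogen and a benzene ring, on which a cyano group stands meta to C9, and C9 is the one stereocentre of the molecule. C7 is a methylene carbon bonded to C9 and C5. C5 is the carbonyl carbon of the cyclic ester, with an exocyclic oxygen and single bonds to C7 and O4. O4 is the ring oxygen, bonded to C5 and C9. Two bonds of the ring break in this step: C7-C9 and O4-C5. C7-C5 rises to a double bond, and the product that holds it is the ketene, with C7 as its methylene end and C5 as its central carbon. C9-O4 rises to a double bond, and the product that holds it is an aromatic aldehyde, with C9 as its carbonyl carbon.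

Every barrier is taken from the reactant at its lowest located minimum; a solvent model enters by single points alone, on the geometries optimised in the gas phase; the level is B3LYP-D3(BJ)/def2-SVP throughout, and the kind of energy is electronic. The barrier of this step is 47.1 kcal/mol in a conductor-like polarizable continuum model of acetonitrile, 47.7 kcal/mol in the SMD (solvation model based on density) continuum model of acetonitrile, and the shift is +0.6 kcal/mol. Looking at all 167 counted steps of this class, the barrier shifts by a median of +0.5 kcal/mol, in eight of ten steps by +0.3 kcal/mol to +0.8 kcal/mol; this step is one of the counted; it lies within that span. As for a further step of this class, the class's rule gives that step's barrier in the SMD model of acetonitrile as the one in the conductor-like model of acetonitrile plus 0.5 kcal/mol; the margin on that is 0.3 kcal/mol (so far does the span reach from its median); no error of a continuum model is in that margin, only the spread of the shift; more than half of the median shift is margin here (0.3 kcal/mol of 0.5 kcal/mol): the direction carries to a further step, the size much less so. For the step at hand, 47.1 kcal/mol plus 0.5 kcal/mol gives 47.6 kcal/mol, and the calculation in the SMD model of acetonitrile has 47.7 kcal/mol; the gap, 0.1 kcal/mol, lies inside the margin; without the 0.5 kcal/mol of the rule the gap is 0.6 kcal/mol. On the same geometries the more reliable ωB97M-V/def2-TZVP puts this step's gas-phase barrier 7.1 kcal/mol higher than B3LYP-D3(BJ)/def2-SVP does.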